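`C[C:1]1=[CH:11][CH2:5][CH2:12][CH:7]=[C:8]1c1ccco1.Cl[C:2]#[CH:10]`

Four bonds to settle. H5-C10 and H12-C2 have to form, H5-C5 and C12-H12 have to break, and the reaction as drawn is this: `C[C:1]1=[CH:11][CH2:5][CH2:12][CH:7]=[C:8]1c1ccco1.Cl[C:2]#[CH:10]>>C[c:1]1[cH:11][cH:5][cH:12][cH:7][c:8]1-c1ccco1.Cl[CH:2]=[CH2:10]`. As drawn, from left to right, this step is a transfer of two hydrogens from a cyclohexadiene to an alkyne, drawn as one step.

I read the left side. The six-membered ring runs C1, C11, C5, C12, C7, C8. C1 carries the methyl group and C8 carries the furan ring. C1-C11 and C7-C8 are drawn double. C5 and C12 are neighbours, and each carries two hydrogens. H5 is bonded to C5 and H12 to C12. The other molecule is short. C2 carries the chlorine, C10 carries one hydrogen, and C10-C2 is drawn triple.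

I read the right side. The ring is a benzene ring, with the methyl group on C1 and the furan ring on C8. C10-C2 is drawn double. The former H5 is bonded to C10 and the former H12 to C2. So C5 hands H5 to C10, and C12 hands H12 to C2.

I fix my terms now. The level is B3LYP-D3(BJ)/def2-SVP in the gas phase, the energies are given in electronic energy and a barrier is counted from the complex of the two partners, unless something else is named. By bond order is meant the Wiberg bond order in the IAO basis, by charge the IAO charge.

I start the walk at the two alkyne carbons, C10 and C2, and at the two ring carbons, C5 and C12. In the calculation, at 4% of the stretch of the path in which the bonds change, the electronic energy at B3LYP-D3(BJ)/def2-SVP in the gas phase is 16.3 kcal/mol above the complex of the two partners, with H5-C10 at 1.92 Å (bond order 0.05), H12-C2 at 1.95 Å (0.05), H5-C5 at 1.10 Å (0.88), C12-H12 at 1.10 Å (0.88).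

Where does the transition state lie? The transition state is reached at 43% of the stretch of the path in which the bonds change. How high is it? The climb to it is a barrier that comes to 27.4 kcal/mol in electronic energy above the complex of the two partners at B3LYP-D3(BJ)/def2-SVP in the gas phase. Beside it I place a barrier that comes to 36.8 kcal/mol in electronic energy above the complex of the two partners at ωB97M-V/def2-TZVP//B3LYP-D3(BJ)/def2-SVP in the gas phase. How far have the bond changes come at the transition state? Judged by how far the bond changes have come at the transition state, 31% on average (under 40% early, over 60% late), the transition state is early; the per cent of the stretch says where it lies on the way, which is another measure.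

Now the order of events. Do H12-C2 and H5-C10 change together or one after the other? Along the path H12-C2 and H5-C10 change together. How do these two stand at the transition state? At the transition state, H12-C2 and H5-C10 are about equally far along. And H5-C5 and C12-H12, do they change together or one after the other? Along the path C12-H12 and H5-C5 change together. How do those two stand at the transition state? At the transition state, C12-H12 and H5-C5 are about equally far along. The path runs in one stage.

I go on to C10 and C2 again, then to C5 and C12. On the computed path, at 73% of the stretch of the path in which the bonds change, the electronic energy at B3LYP-D3(BJ)/def2-SVP in the gas phase is 13.8 kcal/mol below the complex of the two partners, with H5-C10 at 1.10 Å (bond order 0.83), H12-C2 at 1.09 Å (0.82), H5-C5 at 1.73 Å (0.09), C12-H12 at 1.66 Å (0.11). The point at 73% of that stretch is not the path's end: its energy stands 49.0 kcal/mol above the minimum at the product end of the path. The calculation gives a reaction energy of -62.8 kcal/mol in electronic energy between the minima at the two ends of the path at B3LYP-D3(BJ)/def2-SVP in the gas phase.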